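Two bonds are made or broken in `CC(=O)N(C)[C:4](=[CH2:5])[CH2:6][O:3][C:2](C(F)(F)F)=[NH:1]>>CC(=O)N(C)[C:4]([CH2:5][NH:1][C:2](C(F)(F)F)=[O:3])=[CH2:6]`: N1-C5 forms and O3-C6 breaks. I keep the drawing in front of me and walk along the chain. N1 carries one hydrogen and is double-bonded to C2. C2 bears the trifluoromethyl group and O3. O3 is bonded to C6, and C6 is joined to C4. C4 is double-bonded to C5 and carries the amide nitrogen with its methyl and acetyl groups. Now the other changes in the drawing. C2-O3 rises to a double bond. N1-C2 drops to a single bond. C6-C4 rises to a double bond. C4-C5 drops to a single bond. The trifluoromethyl group stays on C2, and the amide nitrogen stays on C4.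

As drawn, from left to right, this step is a [3,3]-sigmatropic rearrangement of an allylic imidate to an amide (the Overman type).

I count the reacting atoms: N1, C2, O3, C6, C4, C5. At the saddle point they form a ring of six atoms, and its shape is a chair. The saddle point and the minima on both sides were optimised at B3LYP-D3(BJ)/def2-SVP. Every other level is a single point on those geometries.

I have three questions now. How high is the saddle point above the reactant? What separates the reactant from the product in energy? How far do these numbers differ from level to level?

Energies are given in electronic energy at B3LYP-D3(BJ)/def2-SVP in the gas phase, unless something else is named, and a barrier is counted from the reactant at its lowest located minimum. I begin with the level of the optimisation. The calculation gives a barrier above the reactant at its lowest located minimum, in electronic energy at B3LYP-D3(BJ)/def2-SVP in the gas phase that comes to 33.5 kcal/mol. For the step as a whole I note a -22.2 kcal/mol reaction energy between the reactant and the product, each at its lowest located minimum, in electronic energy at B3LYP-D3(BJ)/def2-SVP in the gas phase.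

Now I keep the structures as they are and change the level. I take M06-2X/def2-TZVP next. A single point there yields a barrier above the reactant at its lowest located minimum, in electronic energy at M06-2X/def2-TZVP//B3LYP-D3(BJ)/def2-SVP in the gas phase that comes to 40.0 kcal/mol. For the two ends of the step I write down a -19.5 kcal/mol reaction energy between the reactant and the product, each at its lowest located minimum, in electronic energy at M06-2X/def2-TZVP//B3LYP-D3(BJ)/def2-SVP in the gas phase. I commit that shift to paper as well. Set against B3LYP-D3(BJ)/def2-SVP, M06-2X/def2-TZVP//B3LYP-D3(BJ)/def2-SVP raises the barrier, counted from the reactant at its lowest located minimum, by 6.5 kcal/mol, both in electronic energy in the gas phase.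

One level remains, ωB97X-D/6-311+G(d,p). Its single point yields a barrier above the reactant at its lowest located minimum, in electronic energy at ωB97X-D/6-311+G(d,p)//B3LYP-D3(BJ)/def2-SVP in the gas phase that comes to 36.6 kcal/mol. Between the two ends I note a -23.0 kcal/mol reaction energy between the reactant and the product, each at its lowest located minimum, in electronic energy at ωB97X-D/6-311+G(d,p)//B3LYP-D3(BJ)/def2-SVP in the gas phase. The last entry is the shift. Set against B3LYP-D3(BJ)/def2-SVP, ωB97X-D/6-311+G(d,p)//B3LYP-D3(BJ)/def2-SVP raises the barrier, counted from the reactant at its lowest located minimum, by 3.1 kcal/mol, both in electronic energy in the gas phase.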